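A: Seeing `C=C(C)[C:7]1=[C:8]([NH2:9])[NH:1]1`, the forecaster thought first of a three-membered ring that should want to open. The forecaster reasoned that the ring double bond and the lone pair on the ring nitrogen would make an unfavourable cyclic pi system.

B: What do the drawn structures themselves say?

A: The ring holds N1, C7 and C8. C8 bears the amino nitrogen N9, and C7 bears the isopropenyl group. In the step `C=C(C)[C:7]1=[C:8]([NH2:9])[NH:1]1>>[H]/[N:1]=[C:7](\C(=C)C)[C-:8]=[NH2+:9]` the bond N1-C8 breaks and the ring is gone. In the drawing of the open chain, C8 carries a formal negative charge and N9 a formal positive one.

B: How did the forecaster weigh the amino group?

A: The forecaster argued that the lone pair on the amino nitrogen would push electron density toward the ring carbon and weaken the breaking bond already in the reactant. It reasoned that this push and the loss of the unfavourable pi system would act in the same direction, so a low barrier was expected.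

B: And where should the saddle point lie?

A: The forecaster expected a large driving force acting on an already weakened bond, so the transition state should come early. The breaking bond was expected to be stretched only moderately beyond its ring value. Charge separation should develop mainly beyond the saddle point, in the forecaster's view.

B: Then the geometry from the calculation. How long is the breaking bond?

A: The calculation gives N1-C8 measuring 1.44 Å at the reactant end of the path and N1-C8 measuring 1.84 Å at the transition state.

B: How far has the bonding changed there?

A: A convention to begin with: charges are IAO charges and bond orders are Wiberg bond orders in the IAO basis, at B3LYP-D3(BJ)/def2-SVP. The calculation gives a bond order of 0.69 for N1-C8 at the transition state, and N1-C8 has covered 33% of the way to its product bond order. Around it the calculation finds a bond order of 1.30 for C8-N9, a bond order of 1.68 for C7-C8 and a bond order of 1.11 for N1-C7.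

B: And the charges on the two atoms that part?

A: For the ring nitrogen the calculation gives -0.43 e on N1 at the reactant end of the path and -0.53 e on N1 at the transition state. For the carbon it gives 0.20 e on C8 at the reactant end of the path and 0.05 e on C8 at the transition state.

B: Is there a stop along the way?

A: By the calculation, the path runs in two stages through a single transition state, with no minimum between them.

B: Now the energies. What is the convention?

A: It is this: unless something else is named, an energy here is an electronic energy at ωB97M-V/def2-TZVP on geometries from B3LYP-D3(BJ)/def2-SVP in the gas phase, and a barrier is counted from the minimum at the reactant end of the path. The calculation finds a barrier of 14.4 kcal/mol in electronic energy above the minimum at the reactant end of the path at ωB97M-V/def2-TZVP//B3LYP-D3(BJ)/def2-SVP in the gas phase.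

B: And across the whole step?

A: The calculation gives a reaction energy of -18.0 kcal/mol in electronic energy between the minima at the two ends of the path at ωB97M-V/def2-TZVP//B3LYP-D3(BJ)/def2-SVP in the gas phase.

B: Take the guesses one by one. The height?

A: On the height, the blind forecast of 8.0 kcal/mol for the barrier in electronic energy above the minimum at the reactant end of the path at ωB97M-V/def2-TZVP//B3LYP-D3(BJ)/def2-SVP in the gas phase came out 6.4 kcal/mol too low.

B: The place of the saddle point on the path?

A: On that, the blind forecast that the transition state would be early holds: the saddle point is early.

B: The breaking bond?

A: On its length, the blind forecast of 1.95 Å for N1-C8 at the transition state came out 0.11 Å too long, which counts as a hit.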